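A: Here is `c1c2c(oc1)c(OC)c[c:5](c2OC)[CH2:2][N:1]([C:3]([CH:6]=C)=[O:4])[c:7]1cccc(n1)Br`, molecule A. Begin at the bromine on the pyridine ring, step across the ring nitrogen to C7, and C7-N1 brings us to the amide nitrogen. From N1 the moving part runs to the carbonyl carbon C3, which holds O4 and a vinyl group attached through C6.

B: N1 also holds the methylene C2, and C2-C5 leads to a benzofuran. That ring system carries two methoxy groups, one of them on the ring carbon next to C5.

A: The source of the geometries and energies is a neural network potential, OrbMol v2. The second drawing is `c1(N)nc2ncc(nc2c(n1)O)[CH2:12][N:10]([c:9]1ccc(cc1)C(=O)O)[C:11](=[O:8])C(F)(F)F`, molecule B. Begin at the carboxylic acid and cross the benzene ring to C9, which sits opposite the acid, and C9 is bonded to N10. The moving part joins N10 to the carbonyl carbon C11, which holds O8 and a trifluoromethyl group.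

B: Beside it, N10 holds the methylene C12, which leads to a fused pair of nitrogen rings with amino and hydroxy groups.

A: The third is `c1c2c(C(=O)N(C2=O)C[CH2:16][N:17]([c:13]2c(C)cccc2C)[C:15](CN(CC)CC)=[O:14])ccc1`, molecule C. Begin at the diethylamino group and pass through a methylene to the carbonyl carbon C15, which holds O14 and is bonded to N17 along the moving part.

B: N17 carries a benzene ring through C13, with methyl groups on both ring carbons beside C13. It also carries C16, the start of a two-carbon chain ending at a phthalimide nitrogen. Each shows a rotation about the bond from carbon to nitrogen in an N-aryl amide. How do the barriers rank?

A: C7 and C2 of molecule A trade places: C7 is on the side of O4 in the first minimum, C2 in the second minimum. A turn about C6-C3 of molecule A comes with the motion. A turn about C2-C5 of molecule A comes with the motion. C3-N1 of molecule A reads 1.44 Å in the transition structure, against 1.39 Å in the first minimum and 1.40 Å in the second minimum.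

B: Gas-phase electronic energy is meant, measured from the first minimum. The path crosses a saddle point 9.3 kcal/mol above the start for molecule A. A single starting conformer stands behind each barrier. The end of molecule A lies at 0.5 kcal/mol against the start, which counts as level.

A: In the first minimum C12 of molecule B stands on the side of O8, and in the second minimum C9 does. The group joined through N10-C9 of molecule B turns as well. C11-N10 of molecule B is 1.36 Å in the first minimum, 1.42 Å in the transition state and 1.36 Å in the second minimum.

B: This turn passes a saddle point 14.8 kcal/mol above the start for molecule B. The second minimum of molecule B sits 2.3 kcal/mol above the first. The potential imitates ωB97M-V/def2-TZVPD. Now the third drawing.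

A: The side of O14 of molecule C is held by C16 in the first minimum and by C13 in the second minimum. In the first minimum C15-N17 of molecule C is 1.37 Å, at the transition state 1.44 Å, in the second minimum 1.37 Å.

B: The last case carries a 21.1 kcal/mol barrier for molecule C. The second minimum of molecule C sits 5.8 kcal/mol above the first. One transition state was computed in each molecule, and more may exist.

A: Now put the three in order. Ranked by rising barrier: molecule A, molecule B, molecule C.

B: Look back at the drawings: vinyl, trifluoromethyl and diethylaminomethyl groups sit on the three carbonyl carbons, while pyridine, benzoic acid and dimethylphenyl rings sit on the three nitrogens. These are different molecules, so a gap in barrier need not come from the axis alone.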